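At the reactant end of the path stand two molecules, and the step as drawn is `N#Cc1ccc([N:2]=[N+:9]=[N-:3])cc1.C[C:7](CC#N)=[CH2:4]>>C[C@@:7]1(CC#N)[N:3]=[N:9][N:2](c2ccc(C#N)cc2)[CH2:4]1`. As drawn, from left to right, this step is a 1,3-dipolar cycloaddition of an azide to an alkene.

Take the two molecules in turn. In the azide `N#Cc1ccc([N:2]=[N+:9]=[N-:3])cc1`, three nitrogen atoms form a chain: N2 is bonded to a benzene ring, N9 stands in the middle with a formal positive charge, and N3 is the terminal atom with a formal negative charge. The same ring carries a cyano group para to N2. In the alkene `C[C:7](CC#N)=[CH2:4]`, C4 is the methylene end of the double bond and C7 is the substituted end, bearing a methyl group and a cyanomethyl group. As drawn, no bond joins the two molecules on this side of the arrow.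

The labels say what must happen. Two bonds form: N2-C4, between the nitrogen that bears the benzene ring and the methylene end, and N3-C7, between the terminal nitrogen and the substituted carbon. As drawn, C4-C7 drops to a single bond and N2-N9 drops to a single bond, while the double bond of the product stands between N3 and N9. The product `C[C@@:7]1(CC#N)[N:3]=[N:9][N:2](c2ccc(C#N)cc2)[CH2:4]1` contains a ring of five atoms, read around as C4, N2, N9, N3 and C7, with the benzene ring on N2 and the methyl and cyanomethyl groups on C7. That much the drawing gives; where the transition state lies and how high it stands are left to the calculation.

Energies are given in electronic energy at B3LYP-D3(BJ)/def2-SVP in the gas phase and a barrier is counted from the complex of the two partners, unless something else is named. Bond orders are Wiberg bond orders in the IAO basis.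

The atoms to look at along the stretch are the two pairs that must bond, N2 with C4 and N3 with C7. The point at 4% of the stretch of the path in which the bonds change has an electronic energy at B3LYP-D3(BJ)/def2-SVP in the gas phase of 12.2 kcal/mol above the complex of the two partners, with 2.48 Å for N2-C4 (bond order 0.07), 2.56 Å for N3-C7 (0.06).

Where does the transition state lie? The transition state lies at 43% of the stretch of the path in which the bonds change. The same four atoms are the ones to read there, with N2-C4 and N3-C7 as the bonds in question: the point at 43% of the stretch of the path in which the bonds change has an electronic energy at B3LYP-D3(BJ)/def2-SVP in the gas phase of 21.1 kcal/mol above the complex of the two partners, with 2.14 Å for N2-C4 (bond order 0.33), 2.14 Å for N3-C7 (0.35).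

How high is the barrier? The calculation places the climb at a 21.1 kcal/mol barrier at B3LYP-D3(BJ)/def2-SVP in the gas phase, in electronic energy, above the complex of the two partners. Beside it stands a 25.4 kcal/mol barrier at ωB97M-V/def2-TZVP//B3LYP-D3(BJ)/def2-SVP in the gas phase, in electronic energy, above the complex of the two partners.

How far have the two forming bonds come at that saddle point? At the transition state the two forming bonds stand, on average, at 35% of their change in bond order; under 40% counts as early and over 60% as late, so it is early; the per cent of the stretch measures something else, the place on the way. The path runs in one stage.

Next, from the point at 43% of the stretch of the path in which the bonds change, the energy has 42.4 kcal/mol yet to fall to the minimum at the product end of the path. The calculation gives a -21.3 kcal/mol reaction energy at B3LYP-D3(BJ)/def2-SVP in the gas phase, in electronic energy, between the minima at the two ends of the path.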